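Start with what you can see as drawn. Here are the two molecules, `C[N:4]=[N+:2]=[N-:9]` and `CC(=O)N(C)[C:1](C)=[CH2:3]`. On the three-nitrogen molecule, N4 carries a methyl group, N2 stands in the middle of the chain, and N9 is the bare terminal atom. On the other molecule, C3 is a plain methylene end, while C1 bears a methyl group and the nitrogen of an amide. That amide nitrogen in turn carries a methyl group and an acetyl group. So each molecule has a substituted end and an unsubstituted end.

What can these two do? They can join end to end in two ways, and each way closes a ring of five atoms. One way is drawn here: `C[N:4]=[N+:2]=[N-:9].CC(=O)N(C)[C:1](C)=[CH2:3]>>CC(=O)N(C)[C@:1]1(C)[N:9]=[N:2][N:4](C)[CH2:3]1`. Its new bonds are N4-C3 and N9-C1, and its name is the substituted carbon at terminal nitrogen path. The rival is `C[N:4]=[N+:2]=[N-:9].CC(=O)N(C)[C:1](C)=[CH2:3]>>CC(=O)N(C)[C@@:1]1(C)[N:4](C)[N:2]=[N:9][CH2:3]1`. Its new bonds are N4-C1 and N9-C3, and its name is the substituted carbon at substituted nitrogen path. In both, C1-C3 drops to a single bond and N4-N2 drops to a single bond.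

Which pairing looks better from the structures alone? The forecaster reasoned that the alkene would act as the electron-rich partner and the azide as the electron-poor one. It reasoned that the filled alkene orbital would have its largest lobe on C3 because the donor nitrogen would push density toward the far carbon. It reasoned that the empty azide orbital would be concentrated on N9. The forecaster argued that the best overlap would pair N9 with C3 and that N4 would then bond to C1. The forecaster thought that the groups on C1 and N4 would count against this pairing. It judged that the acetyl group would temper the donation from the nitrogen. The forecaster expected that the substituted carbon at substituted nitrogen path would have the lower barrier by a margin that these opposing factors would trim.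

What follows is electronic energy at ωB97M-V/def2-TZVP on geometries from B3LYP-D3(BJ)/def2-SVP in the gas phase, with each barrier counted from the separated molecules, wherever nothing else is named. As for the order of the two paths, the blind forecast that the substituted carbon at substituted nitrogen path would have the lower barrier does not hold: the barrier in electronic energy above the separated molecules at ωB97M-V/def2-TZVP//B3LYP-D3(BJ)/def2-SVP in the gas phase on the substituted carbon at substituted nitrogen path, 22.9 kcal/mol, is higher than that on the substituted carbon at terminal nitrogen path, 21.8 kcal/mol. The blind forecast of 3.0 kcal/mol for the gap by which the substituted carbon at substituted nitrogen path would lie below the other, both barriers taken in electronic energy above the separated molecules at ωB97M-V/def2-TZVP//B3LYP-D3(BJ)/def2-SVP in the gas phase, came out 4.1 kcal/mol too large.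

In the calculation, the barrier in electronic energy above the separated molecules at ωB97M-V/def2-TZVP//B3LYP-D3(BJ)/def2-SVP in the gas phase of the substituted carbon at terminal nitrogen path lies 1.1 kcal/mol below that of the substituted carbon at substituted nitrogen path. At ωB97M-V/def2-TZVP, the substituted carbon at terminal nitrogen path is favoured over the substituted carbon at substituted nitrogen path, of the paths computed. Of the two levels tried, only this one names that winner. At the other level tried, the barrier in electronic energy above the separated molecules at B3LYP-D3(BJ)/def2-SVP in the gas phase on the substituted carbon at substituted nitrogen path, 15.9 kcal/mol, and that on the substituted carbon at terminal nitrogen path, 15.8 kcal/mol, are about the same. And the products? The reaction energy in electronic energy between the separate, relaxed molecules of the two sides at ωB97M-V/def2-TZVP//B3LYP-D3(BJ)/def2-SVP in the gas phase on the substituted carbon at terminal nitrogen path, -33.0 kcal/mol, is lower than that on the substituted carbon at substituted nitrogen path, -30.0 kcal/mol.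

You now want to look inside the transition states, and for that you need one convention: by bond order is meant the Wiberg bond order in the IAO basis, by charge the IAO charge, at B3LYP-D3(BJ)/def2-SVP. What do the two structures share? Each has its reacting atoms in a ring of five. The transition state is early in both paths, and the two paths are about the same in the mean share of their change in bond order that the two forming bonds have made and the charge on N9, all at the transition state.

Where do they part? The synchronicity at the transition state of the substituted carbon at substituted nitrogen path, 0.74, is smaller than that at the transition state of the substituted carbon at terminal nitrogen path, 0.93. Look at the new bonds of the path with the substituted carbon at the substituted nitrogen: at the transition state of the substituted carbon at substituted nitrogen path, N9-C3 is further along than N4-C1.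

Now go to the two alkene carbons. On the substituted carbon at substituted nitrogen path, you find a charge of 0.17 e on C1 at the transition state of the substituted carbon at substituted nitrogen path and a charge of -0.31 e on C3. On the other path, the same two atoms carry a charge of 0.08 e on C1 at the transition state of the substituted carbon at terminal nitrogen path and a charge of -0.27 e on C3. Then take the substituted nitrogen itself: the charge on N4 at the transition state of the substituted carbon at terminal nitrogen path, -0.18 e, is more positive than that at the transition state of the substituted carbon at substituted nitrogen path, -0.25 e.

Does the charge on N4 go along with the barrier here?

In this pair the lower barrier in electronic energy above the separated molecules at ωB97M-V/def2-TZVP//B3LYP-D3(BJ)/def2-SVP in the gas phase goes with the less negative charge on N4 at the transition state.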